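What can be read off the drawings before any energy is asked for? The cyclobutyl member is `C[N+:8](C)([CH2:6][C:1](C1CCC1)=[CH2:4])[O-:7]` and the propanoyl member is `CCC(=O)[C:1](=[CH2:4])[CH2:6][N+:8](C)(C)[O-:7]`. In both, N8 carries a positive formal charge, two methyl groups, the negatively charged O7 and the methylene C6. C6 is bonded to C1, and C1 is double-bonded to the methylene C4. The step, drawn for the cyclobutyl member, is `C[N+:8](C)([CH2:6][C:1](C1CCC1)=[CH2:4])[O-:7]>>C[N:8](C)[O:7][CH2:4][C:1](C1CCC1)=[CH2:6]`. C4-O7 forms and C6-N8 breaks. C1-C6 rises to a double bond and C4-C1 drops to a single bond. The propanoyl member makes these changes at the same labels.

The one difference is the group on C1: a cyclobutyl ring in one member, a propanoyl group in the other, joined to C1 through its carbonyl carbon. C1 neither gains nor loses a neighbour, yet it stands next to C4, which gains a bond, and next to C6, which loses one. Two things have to be known. What does this group do to the barrier? And what differs at the transition state, bond by bond?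

Energies come first, and they need a convention. Here the level is ωB97M-V/def2-TZVP//B3LYP-D3(BJ)/def2-SVP in the gas phase, energies are told in electronic energy and a barrier is measured from the reactant at its lowest located minimum, save where something else is named. In the calculation, from the propanoyl member to the cyclobutyl member the barrier in electronic energy above the reactant at its lowest located minimum at ωB97M-V/def2-TZVP//B3LYP-D3(BJ)/def2-SVP in the gas phase goes up by 7.9 kcal/mol, from 17.3 kcal/mol to 25.2 kcal/mol.

A barrier alone says nothing about the geometry of the saddle point. C4 is one bond from the varied group, and the new bond closes there. How long is C4-O7 at that point? In the optimised structures, C4-O7 at the transition state of the propanoyl member, 1.98 Å, is shorter than that bond at the transition state of the cyclobutyl member, 2.21 Å. C6 also stands one bond from the group, and the bond to nitrogen has to break there. At that breaking bond, C6-N8 at the transition state of the cyclobutyl member, 2.15 Å, is longer than that bond at the transition state of the propanoyl member, 1.96 Å.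

Lengths of two different bonds cannot be set against each other directly, and a common measure is needed. By bond order is meant the Wiberg bond order in the IAO basis, at B3LYP-D3(BJ)/def2-SVP. How far has each bond come in its own change? At the transition state of the propanoyl member, C6-N8 and C4-O7 are about equally far along, and at the transition state of the cyclobutyl member, C4-O7 is less advanced than C6-N8. How evenly do the two bonds change? As computed, the synchronicity at the transition state of the cyclobutyl member, 0.66, is smaller than that at the transition state of the propanoyl member, 0.96. And the pair on average? Here the mean share of their change in bond order that the two forming and breaking bonds have made at the transition state of the propanoyl member, 43%, and that at the transition state of the cyclobutyl member, 45%, are about the same. Where do the saddle points stand on the path? For this step, the transition state is central in both members.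

Where does each reaction end? The calculation has the reaction energy in electronic energy between the reactant and the product, each at its lowest located minimum at ωB97M-V/def2-TZVP//B3LYP-D3(BJ)/def2-SVP in the gas phase for the propanoyl member, -10.6 kcal/mol, and that for the cyclobutyl member, -10.6 kcal/mol, are about the same.

The geometries carry energies of their own, and a sceptic looks at those too: the barrier in electronic energy above the reactant at its lowest located minimum at B3LYP-D3(BJ)/def2-SVP in the gas phase for the propanoyl member, 10.0 kcal/mol, is lower than that for the cyclobutyl member, 14.7 kcal/mol.

Does the barrier go along with a bond length at the transition state?

In this pair the lower barrier in electronic energy above the reactant at its lowest located minimum at ωB97M-V/def2-TZVP//B3LYP-D3(BJ)/def2-SVP in the gas phase goes with the shorter C6-N8 distance at the transition state.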